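Bonds to make and break in `C/[C:7](O)=[CH:2]\N[C:8](=O)[OH:6]>>C[C:7](O)([OH:6])[C@@H:2]1N[C:8]1=O`: C8-C2 forms, C7-O6 forms, C8-O6 breaks, and C7-C2 drops to a single bond. That is two new bonds and one lost, all in the same step.

Reading the left side: C8 carries a carbonyl oxygen, the nitrogen and the hydroxyl oxygen O6. C2 and C7 are the two ends of the carbon-carbon double bond; C2 is bonded to that same nitrogen, and C7 carries a methyl group and a hydroxyl group of its own. Reading the right side: O6 is now bonded to C7, which carries two hydroxyl groups and the methyl group. C8 keeps its carbonyl oxygen and is bonded to C2 and the nitrogen, so C2, the nitrogen and C8 make up a ring of three atoms in the product.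

At the saddle point the reacting atoms C8, C2, C7 and O6 form a ring of four atoms. The saddle point and the minima on both sides were optimised at B3LYP-D3(BJ)/def2-SVP, and every other level in these notes is a single point on those geometries.

Open points for me: how far does the barrier shift when I leave that level for the others, and in which direction? How high is the barrier at each level? How large is the reaction energy at each?

Barriers are counted from the minimum at the reactant end of the path; unless something else is named they are given in electronic energy, in the gas phase, at B3LYP-D3(BJ)/def2-SVP. Order of levels for these notes: the one with the same basis set, then the two with the other basis set, one functional after the other.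

Same basis set: in electronic energy in the gas phase, the change from B3LYP-D3(BJ)/def2-SVP to B3LYP/def2-SVP//B3LYP-D3(BJ)/def2-SVP moves the barrier, counted from the minimum at the reactant end of the path, by 0.4 kcal/mol, which counts as about the same. Now the other basis set: in electronic energy in the gas phase, the change from B3LYP-D3(BJ)/def2-SVP to M06-2X/def2-TZVP//B3LYP-D3(BJ)/def2-SVP moves the barrier, counted from the minimum at the reactant end of the path, by 1.0 kcal/mol, which counts as about the same. Still on that basis set, with the next functional: in electronic energy in the gas phase, the change from B3LYP-D3(BJ)/def2-SVP to ωB97M-V/def2-TZVP//B3LYP-D3(BJ)/def2-SVP lowers the barrier, counted from the minimum at the reactant end of the path, by 2.0 kcal/mol.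

Now the barriers themselves, in the same order of levels, with the geometry's own level at the head. On the geometries optimised at B3LYP-D3(BJ)/def2-SVP, the saddle point's and those of the minima on both sides, the barrier in electronic energy above the minimum at the reactant end of the path in the gas phase comes to 85.7 kcal/mol at B3LYP-D3(BJ)/def2-SVP, 86.1 kcal/mol at B3LYP/def2-SVP, 86.7 kcal/mol at M06-2X/def2-TZVP and 83.7 kcal/mol at ωB97M-V/def2-TZVP.

Final open point: how far apart do the two ends of the path lie, again with the geometry's own level at the head?

For this step the calculation has a reaction energy in electronic energy between the minima at the two ends of the path at B3LYP-D3(BJ)/def2-SVP in the gas phase that comes to 41.1 kcal/mol. Next comes a reaction energy in electronic energy between the minima at the two ends of the path at B3LYP/def2-SVP//B3LYP-D3(BJ)/def2-SVP in the gas phase that comes to 41.1 kcal/mol. Then comes a reaction energy in electronic energy between the minima at the two ends of the path at M06-2X/def2-TZVP//B3LYP-D3(BJ)/def2-SVP in the gas phase that comes to 37.4 kcal/mol. The final entry is a reaction energy in electronic energy between the minima at the two ends of the path at ωB97M-V/def2-TZVP//B3LYP-D3(BJ)/def2-SVP in the gas phase that comes to 37.5 kcal/mol.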